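`CC(=O)[CH:4]=[N+:8]=[N-:9].CS/[CH:2]=[CH:5]/C`

The bonds to be made are C4-C2 and N9-C5, and no bond has to be broken, in the reaction `CC(=O)[CH:4]=[N+:8]=[N-:9].CS/[CH:2]=[CH:5]/C>>CS[C@H:2]1[C@H:4](C(C)=O)[N:8]=[N:9][C@@H:5]1C`. As drawn, from left to right, this step is a 1,3-dipolar cycloaddition of a diazo compound to an alkene. The diazo compound `CC(=O)[CH:4]=[N+:8]=[N-:9]` is a ketone with its acetyl group on C4. C4 also bears one hydrogen and is joined by a double bond to N8, which is joined by a double bond to the terminal N9; N8 carries a formal positive charge and N9 a formal negative charge. The alkene `C/[CH:5]=[CH:2]/SC` has two alkene carbons, C2 and C5, each bearing one hydrogen. C2 also bears a methylthio group and C5 a methyl group, and these two groups stand trans across the double bond as drawn. The new bonds pair the diazo carbon with the sulfur-bearing carbon of the alkene, in C4-C2, and the terminal nitrogen with the methyl-bearing carbon, in N9-C5. C4-N8 drops to a single bond. C2-C5 drops to a single bond. N8-N9 is drawn as a double bond on both sides of the arrow. The carbonyl of the acetyl group and the sulfur with its methyl group take no part in the bonds that change. The product `CS[C@@H:2]1[C@@H:5](C)[N:9]=[N:8][C@H:4]1C(C)=O` is a neutral five-membered ring closed through C2, C4, N8, N9 and C5, with the formal charges gone: C2, with its methylthio group, now stands between C4, with its acetyl group, and C5, with its methyl group, and all three carbons are drawn as stereocentres. Counted from the separated molecules: electronic energies, gas phase, geometries from B3LYP-D3(BJ)/def2-SVP throughout. From M06-2X/def2-TZVP to ωB97M-V/def2-TZVP this step's barrier goes from 21.5 kcal/mol to 19.6 kcal/mol: by -1.9 kcal/mol. In its class, 633 steps computed alike, the same change comes to -1.5 kcal/mol in the median and to between -2.0 kcal/mol and -0.9 kcal/mol in eight of ten: this step lies inside that span. What to allow for on a next step of this class computed alike: 0.6 kcal/mol around the barrier at M06-2X/def2-TZVP with the class's median added, as in eight of ten or more of these steps. Held against this step: the sum, 20.0 kcal/mol, lies 0.4 kcal/mol from the barrier at ωB97M-V/def2-TZVP, 19.6 kcal/mol: inside the allowance.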